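In `C[C:1](=O)[O:4]/[C:7](C)=[CH:8]\[C:2](c1ccc(C#N)cc1)=[O:6]>>C[C:1](=O)[O:6]/[C:2](c1ccc(C#N)cc1)=[CH:8]\[C:7](C)=[O:4]`, the bond O6-C1 has to be made and the bond O4-C1 has to be broken. As drawn, from left to right, this step is a 1,5-shift of an acyl group between the two oxygens of an enol ester of a 1,3-dicarbonyl compound.

The acyl group in question is an acetyl group: C1 carries a methyl group and a double-bonded oxygen, and its third bond goes to O4. O4 sits on the enol carbon C7, which also carries a methyl group and has a double bond to C8. C8 bears one hydrogen and links C7 to C2. C2 is a ketone carbon: it has a double bond to O6 and carries a benzene ring with a cyano group in the para position. As drawn, O4 and C2 stand on the same side of the C7-C8 double bond, so O4 and O6 are the two ends of a chain of five atoms, O4, C7, C8, C2 and O6, with C1 attached at the O4 end. The carbons inside that chain carry different groups, a methyl group on C7 and the cyano-bearing benzene ring on C2, so reactant and product are two different compounds, isomers of each other.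

The acetyl carbon C1 changes partners: O4-C1 breaks and O6-C1 forms. The four bonds of the chain change order in the same step: C7-O4 rises to a double bond, C8-C7 drops to a single bond, C2-C8 rises to a double bond and O6-C2 drops to a single bond. What is new in the product is the enol ester at O6, which now bears the acetyl group, and the ketone at C7, with O4 as its carbonyl oxygen.

Barriers from the reactant at its lowest located minimum, in electronic energy, in the gas phase, on geometries optimised at B3LYP-D3(BJ)/def2-SVP. The barrier of this step: 12.1 kcal/mol at B3LYP-D3(BJ)/def2-SVP; 11.8 kcal/mol at B3LYP-D3(BJ)/def2-TZVP; the move, -0.3 kcal/mol. In its class, 160 steps computed alike, the same change comes to -0.1 kcal/mol in the median and to between -0.5 kcal/mol and +0.7 kcal/mol in eight of ten: this step lies inside that span. Between B3LYP-D3(BJ)/def2-SVP and B3LYP-D3(BJ)/def2-TZVP the class's median move is small, -0.1 kcal/mol: on a next step of this class computed alike it is the allowance that counts: 0.8 kcal/mol around the barrier at B3LYP-D3(BJ)/def2-SVP with the median added, as in eight of ten or more of these steps. On this step itself 12.1 kcal/mol with the median added gives 12.0 kcal/mol, 0.2 kcal/mol from the 11.8 kcal/mol at B3LYP-D3(BJ)/def2-TZVP: within that allowance.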